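Change the one group that stands on a reacting carbon, and which other quantity changes along with the barrier? That is our question today, and you can start on it with nothing but the drawings.

Begin with the fluoro member: `Br[C:8]#[N+:1][O-:3].O=C1CCC[CH:2]=[C:5]1F>>O=C1CCC[C@H:2]2[O:3][N:1]=[C:8](Br)[C@@:5]12F`. On one side you have `[O-:3][N+:1]#[C:8]Br`, where C8 bears bromine and a triple bond to N1, and N1 is tied to the negatively charged O3. On the other side you have `O=C1CCC[CH:2]=[C:5]1F`, a six-membered ring with a ketone, and in that ring the double bond C5-C2.

What has to happen? Two bonds form: C8-C5 and O3-C2. C5-C2 drops to a single bond, and C8-N1 drops to a double bond. At the transition state the reacting atoms C8, N1, O3, C2 and C5 form a ring of five atoms. In the product that ring shares C5-C2 with the ketone ring. All four members make these same changes, under the same labels.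

What differs from member to member? Look at the group on C5: fluoro in `O=C1CCC[CH:2]=[C:5]1F`, methyl in `C[C:5]1=[CH:2]CCCC1=O`, chloro in `O=C1CCC[CH:2]=[C:5]1Cl`, methoxy in `CO[C:5]1=[CH:2]CCCC1=O`. Where does that group stand? Directly on a reacting atom: C5 takes the new bond from C8, and C5 is also the ring neighbour of the ketone carbon. You can sort the members by the atom bonded to C5: a halogen in the fluoro and chloro members, carbon in the methyl member, oxygen in the methoxy member. Now read a product, say `CO[C@:5]12C(=O)CCC[C@H:2]1[O:3][N:1]=[C:8]2Br`. C5 ends up with four bonds to atoms other than hydrogen, and that holds for every member as drawn. All four share the bromine partner and the ring of five reacting atoms.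

How high is the climb? Read every energy from here on with this convention: energies are given in electronic energy at ωB97M-V/def2-TZVP//B3LYP-D3(BJ)/def2-SVP in the gas phase, unless something else is named, and a barrier is counted from the separated molecules. Computed side by side, the barrier in electronic energy above the separated molecules at ωB97M-V/def2-TZVP//B3LYP-D3(BJ)/def2-SVP in the gas phase for the fluoro member, 9.8 kcal/mol, is higher than that for the methyl member, 8.7 kcal/mol. Move on to the two remaining members, and the barrier in electronic energy above the separated molecules at ωB97M-V/def2-TZVP//B3LYP-D3(BJ)/def2-SVP in the gas phase for the chloro member, 8.9 kcal/mol, is lower than that for the methoxy member, 12.2 kcal/mol. How wide is the whole spread? The calculation leaves a range of 3.5 kcal/mol between the lowest and the highest value of the barrier in electronic energy above the separated molecules at ωB97M-V/def2-TZVP//B3LYP-D3(BJ)/def2-SVP in the gas phase in the series.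

Which quantity do you try against those barriers? Ask about one at a time, and begin with the energy of the whole step. From the two molecules to the fused product, the members stand, in rising order of the reaction energy in electronic energy between the separate, relaxed molecules of the two sides at ωB97M-V/def2-TZVP//B3LYP-D3(BJ)/def2-SVP in the gas phase: the methyl member, -53.4 kcal/mol; the fluoro member, -52.3 kcal/mol; the chloro member, -51.2 kcal/mol; the methoxy member, -48.8 kcal/mol. Does the reaction energy go along with the barrier here? Among the four members, in every pair that differs in both, the lower barrier in electronic energy above the separated molecules at ωB97M-V/def2-TZVP//B3LYP-D3(BJ)/def2-SVP in the gas phase goes with the lower reaction energy between the separate, relaxed molecules of the two sides.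

Now look inside the transition state. Two terms need fixing at this point: by bond order is meant the Wiberg bond order in the IAO basis, by charge the IAO charge, at B3LYP-D3(BJ)/def2-SVP. How far has the step come there? The transition state is early in all four members. And the new bond to O3? In rising order of the length of O3-C2 at the transition state: the chloro member, 2.21 Å; the fluoro member, 2.25 Å, and the methoxy member, 2.25 Å, and the methyl member, 2.28 Å, about the same. The other new bond deserves a look in one member, where you find a C8-C5 distance of 2.27 Å at the transition state of the chloro member. For that pair of bonds, O3-C2 and C8-C5 are about equally far along at the transition state of the chloro member.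

Now turn to the atom that carries the group. You can read the four members off in a row, in rising order of the charge on C5 at the transition state: the chloro member, -0.09 e; the methyl member, -0.05 e; the methoxy member, 0.14 e; the fluoro member, 0.21 e. Does the charge on C5 at the transition state go along with the barrier here? Among the four members, in three of the four pairs that differ in both, the lower barrier in electronic energy above the separated molecules at ωB97M-V/def2-TZVP//B3LYP-D3(BJ)/def2-SVP in the gas phase goes with the more negative charge on C5 at the transition state, in the other one with the more positive.

Its ring neighbour C2 bears hydrogen and takes the new bond to O3. The calculation places -0.10 e on C2 at the transition state of the fluoro member and -0.06 e on C2 at the transition state of the methyl member. Beside them stand -0.06 e on C2 at the transition state of the chloro member and -0.12 e on C2 at the transition state of the methoxy member. Does the charge on C2 at the transition state go along with the barrier here? Among the four members, in every pair that differs in both, the lower barrier in electronic energy above the separated molecules at ωB97M-V/def2-TZVP//B3LYP-D3(BJ)/def2-SVP in the gas phase goes with the less negative charge on C2 at the transition state; in one further pair the barrier differs though that charge does not.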